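Exam question: which bonds change in the step `CCC(=O)[N-:1][N+:4](C)=[CH2:8].Br[C:7]#[CH:9]>>CCC(=O)[N:1]1[N:4](C)[CH2:8][CH:9]=[C:7]1Br`, and where does this step stand within its class?

On the left, `CCC(=O)[N-:1][N+:4](C)=[CH2:8]` carries a propanoyl group on N1, the atom with the formal negative charge, and a methyl group on N4, the atom with the formal positive charge; C8 is a methylene end, double-bonded to N4, and a single bond joins N1 to N4. Its partner `Br[C:7]#[CH:9]` is an alkyne in which C7 bears the bromine, C9 bears one hydrogen, and the two carbons share a triple bond.

The step drawn here, read from left to right, is a 1,3-dipolar cycloaddition of an azomethine imine to an alkyne.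

On the right stands `CCC(=O)[N:1]1[N:4](C)[CH2:8][CH:9]=[C:7]1Br`, a neutral molecule built on a five-membered ring of N1, N4, C8, C9 and C7. Two bonds form: C8-C9 joins the methylene end to the hydrogen-bearing alkyne carbon, and N1-C7 joins the acylated nitrogen to the bromine-bearing carbon. No drawn bond breaks outright. C8-N4 drops to a single bond, and C9-C7 drops to a double bond, the one double bond of the ring. N1 is now an amide nitrogen.

One set of geometries, optimised at B3LYP-D3(BJ)/def2-SVP, serves both levels; all energies are electronic energies in the gas phase; each reaction energy is taken between the separate, relaxed molecules of the two sides. The reaction energy of this step is -65.5 kcal/mol at B3LYP-D3(BJ)/def2-SVP, -64.9 kcal/mol at ωB97M-V/def2-TZVP: the reaction energy shifts by +0.6 kcal/mol. Within the class, over 137 counted steps, the shift has a median of +1.7 kcal/mol, eight of ten from +0.7 kcal/mol to +2.8 kcal/mol; among those counted, this step lies under that span. With a further step of this class in hand, its reaction energy at B3LYP-D3(BJ)/def2-SVP plus 1.7 kcal/mol stands for the one at ωB97M-V/def2-TZVP, give or take 1.1 kcal/mol, as far as that span reaches from the median; the margin tells how well the one level can stand in for the other in this class, not how accurate either is. This step by the rule: -65.5 kcal/mol plus 1.7 kcal/mol comes to -63.8 kcal/mol, against -64.9 kcal/mol at ωB97M-V/def2-TZVP, 1.1 kcal/mol away, inside the margin; a step beyond the span's end nearer the median can still lie inside the margin, which is the span's longer side.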